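On sight of the reaction `c1ccccc1CO[c:7]1c(cc[c:1](OC(F)(F)F)[cH:2]1)CN[C@H]1Cn2cc([N+](=O)[O-])nc2OC1.[CH3:8]>>c12OC[C@@H](NCC3C=C[C:1]([C@@H:2]([C:7]=3OCc3ccccc3)[CH3:8])OC(F)(F)F)Cn2cc(n1)[N+](=O)[O-]`, the forecaster thought of a strong new sigma bond bought by giving up the aromatic ring. What happens here is an addition of a small carbon radical to a carbon of a six-membered aromatic ring. The ring carbon that receives the methyl group is C2, which stands between C1, bearing the trifluoromethoxy group, and C7, bearing the benzyloxy group. The aminomethyl side chain is attached to the ring carbon next to C7, and the carbon of the methyl radical is C8. C2-C8 is the bond that forms. In the drawn product C2 carries the methyl group, and C1-C2 and C2-C7 have each dropped to a single bond.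

The forecaster reasoned that this trade should release a moderate amount of energy, and it inferred an early transition state with a long forming bond. The forecaster thought the oxygen lone pairs would give the delocalized radical some stabilization. The neighbours of C2 should impose a slight penalty on the incoming methyl, and the forecaster judged that this penalty would be roughly balanced by that stabilization and by dispersion attraction from the large substrate. The forecaster assumed that the polar effects of the trifluoromethoxy and benzyloxy groups would largely cancel, since a methyl radical should be nearly neutral. The barrier should therefore lie close to that of methyl addition to a plain benzene ring, and the forming bond should have the length typical of an early radical addition to an arene.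

Barriers count from the isolated molecules, as gas-phase electronic energy. OrbMol v2 (a neural network potential) yielded both energies and geometries. For the addition the calculation shows an 11.9 kcal/mol barrier; the blind forecast of 8.0 kcal/mol for the barrier lay 3.9 kcal/mol too low. The overall energy balance of the step is a reaction energy that comes to -12.6 kcal/mol between the isolated, relaxed molecules of the two sides. One starting conformer underlies the barrier.

The geometry comes next, beginning with the two ring bonds at C2. The optimised structures give C1-C2 measuring 1.38 Å at the reactant end and a C2-C7 distance of 1.39 Å at the path's reactant end. Next stand a C1-C2 distance of 1.41 Å in the transition state and a C2-C7 distance of 1.42 Å at the saddle point. Then come a C1-C2 distance of 1.49 Å in the path's last minimum and a C2-C7 distance of 1.50 Å at the product end. The new bond appears with C2-C8 of length 1.55 Å at the product end of the path. Across the forming contact the calculation finds a C2-C8 separation of 2.15 Å at the saddle; the guess of 2.30 Å for C2-C8 ended up 0.15 Å too long. The potential mimics ωB97M-V with def2-TZVPD. A correction fitted to DFT on similar steps raised the energy of the separated reactants by four tenths of a kcal/mol.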